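The starting triene, `c1ccc(O[C:5](=[CH:2]/[CH:9]=[CH2:11])/[CH:6]=[CH:8]\[CH3:3])cc1`, carries its phenoxy group on C5. C5 is doubly bonded to C2 and singly bonded to C6. C2 bears a vinyl group made up of C9 and C11, and C6 is doubly bonded to C8, which carries the methyl carbon C3. H3 is one of the hydrogens of that methyl group, and both paths take it away from C3. The fork lies in where H3 lands.

One path is the one-five hydrogen shift to E-alkene: `C=C/[CH:2]=[C:5](Oc1ccccc1)\[CH:6]=[CH:8]/[CH3:3]>>C=C[CH2:2]/[C:5](Oc1ccccc1)=[CH:6]\[CH:8]=[CH2:3]`. Here H3-C2 forms and H3-C3 breaks. C3-C8 and C6-C5 each rise to a double bond, while C8-C6 and C5-C2 each drop to a single bond. C2 ends up as a methylene group between C5 and the intact vinyl group.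

The other path is the one-seven hydrogen shift to EZ-alkenes: `c1ccc(O[C:5](=[CH:2]/[CH:9]=[CH2:11])/[CH:6]=[CH:8]\[CH3:3])cc1>>c1ccc(O[C:5](/[CH:2]=[CH:9]\[CH3:11])=[CH:6]/[CH:8]=[CH2:3])cc1`. Here H3-C11 forms and H3-C3 breaks. C3-C8, C6-C5 and C2-C9 each rise to a double bond, while C8-C6, C5-C2 and C9-C11 each drop to a single bond. The product as drawn, `C=C/C=C(\C=C/C)Oc1ccccc1`, has the structure of the reactant again, with C11 as its methyl carbon and C8 and C3 as its vinyl group.

The forecaster reasoned that the one-five shift would have to move H3 between two carbons held apart by a nearly planar diene. The forecaster argued that breaking the strong methyl carbon-hydrogen bond while only partly rebuilding a new one would keep that barrier high. The one-seven shift was thought to need the chain to wind into a helix. The forecaster pictured that helix as bringing the chain ends close together. The forecaster judged that a hydrogen shift over the longer chain would be markedly easier. The forecaster thought that the phenoxy group on an inner carbon might resist the coiling a little but that this would not reverse the ordering. The forecaster expected that the one-seven shift would have the lower barrier, and that the gap between the two could be given as a single figure.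

Unless something else is named, an energy here is an electronic energy at ωB97M-V/def2-TZVP on geometries from B3LYP-D3(BJ)/def2-SVP in the gas phase, and a barrier is counted from the reactant at its lowest located minimum. On the ordering of the two barriers, the blind forecast that the one-seven hydrogen shift to EZ-alkenes path would have the lower barrier holds: the barrier in electronic energy above the reactant at its lowest located minimum at ωB97M-V/def2-TZVP//B3LYP-D3(BJ)/def2-SVP in the gas phase on the one-five hydrogen shift to E-alkene path, 38.8 kcal/mol, is higher than that on the one-seven hydrogen shift to EZ-alkenes path, 25.9 kcal/mol. The blind forecast of 9.0 kcal/mol for the gap by which the one-seven hydrogen shift to EZ-alkenes path would lie below the other, both barriers taken in electronic energy above the reactant at its lowest located minimum at ωB97M-V/def2-TZVP//B3LYP-D3(BJ)/def2-SVP in the gas phase, came out 3.9 kcal/mol too small.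

H3 can now be followed to each transition state, beginning with its passage from C3 to C2. The saddle point of this path shows lengths of 1.47 Å for H3-C2 and 1.43 Å for H3-C3 at the transition state of the one-five hydrogen shift to E-alkene path. The bond orders are of Wiberg's kind, in the IAO basis, at B3LYP-D3(BJ)/def2-SVP. On that scale, H3-C2 has made 47% of its change in bond order at the transition state of the one-five hydrogen shift to E-alkene path, and H3-C3 has made 52% of its change in bond order.

On the other path H3 passes from C3 to C11. The optimised structure there has lengths of 1.37 Å for H3-C11 and 1.38 Å for H3-C3 at the transition state of the one-seven hydrogen shift to EZ-alkenes path. Bond orders give a second view of this saddle point: H3-C11 has made 49% of its change in bond order, and H3-C3 has made 52% of its change in bond order. H3-C3 and H3-C11 are about equally far along at the transition state of the one-seven hydrogen shift to EZ-alkenes path. The transition state is central in both paths.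

Of the two computed routes from this triene, the one-seven hydrogen shift to EZ-alkenes path is favoured over the one-five hydrogen shift to E-alkene path, of the paths computed. Put as a single gap, the barrier in electronic energy above the reactant at its lowest located minimum at ωB97M-V/def2-TZVP//B3LYP-D3(BJ)/def2-SVP in the gas phase of the one-seven hydrogen shift to EZ-alkenes path lies 12.9 kcal/mol below that of the one-five hydrogen shift to E-alkene path.

The bond that both paths break, H3-C3, can be set side by side at the two saddle points. H3-C3 at the transition state of the one-five hydrogen shift to E-alkene path, 1.43 Å, is longer than that bond at the transition state of the one-seven hydrogen shift to EZ-alkenes path, 1.38 Å. As for progress, the share of its change in bond order that H3-C3 has made at the transition state of the one-five hydrogen shift to E-alkene path, 52%, and that at the transition state of the one-seven hydrogen shift to EZ-alkenes path, 52%, are about the same.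

The two sides of each reaction remain to be compared. For the two products drawn above, the reaction energy in electronic energy between the separate, relaxed molecules of the two sides at ωB97M-V/def2-TZVP//B3LYP-D3(BJ)/def2-SVP in the gas phase on the one-five hydrogen shift to E-alkene path, 1.5 kcal/mol, is higher than that on the one-seven hydrogen shift to EZ-alkenes path, 0.0 kcal/mol. There remains the second set of barriers. The barrier in electronic energy above the reactant at its lowest located minimum at B3LYP-D3(BJ)/def2-SVP in the gas phase on the one-seven hydrogen shift to EZ-alkenes path, 20.4 kcal/mol, is lower than that on the one-five hydrogen shift to E-alkene path, 37.3 kcal/mol.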